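`O=[S@:6]1[O:2][CH2:9][CH:8]=[CH:5][C@@H:4]1c1ccc(Cl)cc1>>O=[S:6]=[O:2].Clc1ccc(/[CH:4]=[CH:5]/[CH:8]=[CH2:9])cc1`

`COC[C@@H:4]1[CH:5]=[CH:8][CH2:9][O:2][S@:6]1=O>>COC/[CH:4]=[CH:5]/[CH:8]=[CH2:9].O=[S:6]=[O:2]`

The two reactions shown share their class: either one, taken from left to right as drawn, is a retro-hetero-Diels-Alder loss of sulfur dioxide from a sultine to a diene.

The 4-chlorophenyl member and the methoxymethyl member differ in a single group, the one on C4: a 4-chlorophenyl group in the 4-chlorophenyl member, a methoxymethyl group in the methoxymethyl member. On the left-hand side of each reaction stands one molecule, a six-membered ring of C4, C5, C8, C9, O2 and S6, with a double bond between C5 and C8 and a further oxygen doubly bonded to S6 outside the ring. On the right-hand side stand two molecules: sulfur dioxide, made up of S6, O2 and that further oxygen, and an open chain of C4, C5, C8 and C9. Two bonds of the ring break, C4-S6 and C9-O2. C4-C5 rises to a double bond, as does C8-C9, and O2-S6 rises to a double bond as well. C5-C8 drops to a single bond. The changed group sits directly on C4, an atom whose bonds change. On the left-hand side C4 carries it beside S6 and C5; on the right-hand side C4 is an end of the diene and carries it at the double bond to C5, trans to C8.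

A reaction energy is, for both members, the difference between the separate, relaxed molecules of the two sides, left-hand side subtracted from right-hand side; structures are not part of the comparison: reactants and products are the gas-phase ones in both media; the four reaction energies are electronic energies, computed at B3LYP-D3(BJ)/def2-SVP; lower means more negative or less positive, and a lower member is named only where the two differ by more than 1.0 kcal/mol. The 4-chlorophenyl member has a reaction energy of 11.4 kcal/mol in the gas phase, the methoxymethyl member one of 15.2 kcal/mol: the 4-chlorophenyl member is lower in reaction energy by 3.8 kcal/mol. In a conductor-like polarizable continuum model of acetonitrile, 11.5 kcal/mol is computed as the reaction energy of the 4-chlorophenyl member, 15.5 kcal/mol as that of the methoxymethyl member: the 4-chlorophenyl member is lower in reaction energy by 4.0 kcal/mol. The difference, the methoxymethyl member's reaction energy less the 4-chlorophenyl member's, is itself a reaction energy: that of a formal exchange, the methoxymethyl member's reaction run forwards and the 4-chlorophenyl member's run backwards. On going from the gas phase to the conductor-like model of acetonitrile the reaction energy of the 4-chlorophenyl member shifts by +0.1 kcal/mol, the one of the methoxymethyl member by +0.3 kcal/mol: the difference goes from +3.8 kcal/mol to +4.0 kcal/mol, a change of 0.2 kcal/mol. For this class the count runs over 240 pairs, which draw on 221 reactions: by size, reaction energies shift by 0.6 kcal/mol in the median and differences change by 0.3 kcal/mol; eight in ten differences change by no more than 0.7 kcal/mol; of 132 pairs with a lower member in the gas phase, that member is still the lower in the conductor-like model of acetonitrile in 120, the other one in none, and the call is too close in 12; this pair is part of that count. For one more pair from the class, the difference in the gas phase is kept as the estimate in the conductor-like model of acetonitrile, with 0.7 kcal/mol either way covering eight cases out of ten; of the 132 ranked pairs the ranking survives in 120; the 0.3 kcal/mol of a difference compares with 0.6 kcal/mol for a reaction energy on its own: at least double; what is measured is the change of medium, not the error of the continuum model. Carried over unchanged, this pair's difference would be off by 0.2 kcal/mol, within the 0.7 kcal/mol allowed; in the gas phase as in the conductor-like model of acetonitrile, the lower reaction energy belongs to the 4-chlorophenyl member.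

How often such an estimate holds was counted on some computed cases of the class; for further cases it may hold less often.

Oxidised sulfur needs a larger basis than def2-SVP. With the geometries unchanged, a better level, ωB97M-V/def2-TZVP, gives gas-phase reaction energies of +6.2 kcal/mol for the 4-chlorophenyl member and +8.7 kcal/mol for the methoxymethyl member.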